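The bonds to be made and broken can be read off the labelled reaction `C/[CH:2]=[CH:1]\N.N[CH2:5][NH2:6]>>[H]/[N:6]=[CH:5]/N.C[CH2:2][CH2:1]N`. What changes in this step is this: two carbon-hydrogen bonds form, a carbon-hydrogen bond breaks, a hydrogen-nitrogen bond breaks, a carbon-nitrogen single bond becomes a double bond and a carbon-carbon double bond becomes a single bond; the class of this step holds steps that start from two molecules, taken from a public data set and computed anew, that share one pattern of such changes with it. The class takes in which changing bonds share an atom and leaves out all else in a structure; in size the members go up to 10 non-hydrogen atoms.

One partner, `C/[CH:2]=[CH:1]\N`, is a three-carbon alkene: C1 carries an amino group and one hydrogen, C2 carries a methyl group and one hydrogen, and a double bond joins the two. The other partner, `N[CH2:5][NH2:6]`, is methanediamine: C5 carries two hydrogens, one of them H5, and two amino groups. The nitrogen of one of these groups is N6, which carries H6 and one further hydrogen. H5 passes from C5 to C2: C5-H5 breaks and H5-C2 forms. H6 passes from N6 to C1: N6-H6 breaks and H6-C1 forms. C5-N6 rises to a double bond, and C1-C2 drops to a single bond. At the saddle point, C1, C2, H5, C5, N6 and H6 form a ring of six atoms. One product is formamidine, `[H]/[N:6]=[CH:5]/N`, where C5 now bears one hydrogen and N6 one hydrogen. The other is propylamine, `C[CH2:2][CH2:1]N`, where C1 and C2 each bear one new hydrogen.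

The two barriers told here count from the separated molecules; in this class two molecules meet at the saddle point; all at B3LYP-D3(BJ)/def2-SVP in the gas phase, the geometries and harmonic frequencies too. No vibration is ever at rest; what all of them keep at absolute zero is the zero-point energy, and its change enters the barrier. This step's barrier: 41.0 kcal/mol in electronic energy, 37.8 kcal/mol with zero-point energy; the correction is -3.2 kcal/mol. 51 steps of the class are counted: their median correction is -3.2 kcal/mol, and four of five run from -3.7 kcal/mol to -2.8 kcal/mol; this step's correction lies inside that range. To estimate a further step of this class, take 3.2 kcal/mol off its electronic barrier and expect to be within 0.5 kcal/mol, as for at least four in five counted steps. Checked on this step itself: 37.8 kcal/mol from the rule, 37.8 kcal/mol from the calculation, a distance of 0.0 kcal/mol, inside the margin. With the geometries unchanged, a better level, ωB97M-V/def2-TZVP, gives this step an electronic barrier of 51.1 kcal/mol.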